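Read from the drawn structures, the dipole `[CH2:9]=[N+:5]=[N-:4]` carries an unsubstituted methylene end, C9, and a terminal nitrogen, N4, with N5 between them. Its partner `[CH2:6]=[C:8](CC)C(=O)OC` has a free methylene carbon, C6, joined by a double bond to C8, and C8 bears both an ethyl group and a methyl ester group. In the product `CC[C@@:8]1(C(=O)OC)[CH2:6][CH2:9][N:5]=[N:4]1` two new bonds appear: C9-C6 forms and N4-C8 forms. C8 thereby becomes a carbon with four carbon or nitrogen neighbours, next to the azo unit. The reacting atoms form a ring of five atoms at the transition state, and the path considered is the one with the ester carbonyl group s-cis to the C6-C8 double bond.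

From these structures the forecaster reasoned that the alkene carbon remote from the ester should be the electrophilic position. It reasoned that the carbon end of the dipole would attack there. The forecaster expected the making of a fully substituted carbon to add to the cost of the climb. It thought that the conjugation with the ester, absent in the product, would push the barrier up as well. For the reaction energy, the forecaster argued that exchanging pi bonding for two sigma bonds should release much energy, and it expected the same two factors to trim that release.

A convention is needed at this point: what follows is electronic energy at ωB97M-V/def2-TZVP on geometries from B3LYP-D3(BJ)/def2-SVP in the gas phase wherever nothing else is named, with each barrier counted from the separated molecules. For the saddle point the calculation yields a 10.5 kcal/mol barrier in electronic energy above the separated molecules at ωB97M-V/def2-TZVP//B3LYP-D3(BJ)/def2-SVP in the gas phase. On the height of the climb, the blind forecast of 14.0 kcal/mol for the barrier in electronic energy above the separated molecules at ωB97M-V/def2-TZVP//B3LYP-D3(BJ)/def2-SVP in the gas phase lies 3.5 kcal/mol over the calculated value. The ring closure itself comes with a -38.0 kcal/mol reaction energy in electronic energy between the separate, relaxed molecules of the two sides at ωB97M-V/def2-TZVP//B3LYP-D3(BJ)/def2-SVP in the gas phase. The blind forecast of -35.0 kcal/mol for the reaction energy in electronic energy between the separate, relaxed molecules of the two sides at ωB97M-V/def2-TZVP//B3LYP-D3(BJ)/def2-SVP in the gas phase lies 3.0 kcal/mol over the calculated value.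

The quoted barrier depends on the level applied to the same geometries: with the saddle point and the minima on both sides kept as optimised at B3LYP-D3(BJ)/def2-SVP, the barrier in electronic energy above the separated molecules in the gas phase comes to 6.7 kcal/mol at B3LYP-D3(BJ)/def2-SVP, 5.3 kcal/mol at B3LYP-D3(BJ)/6-31G(d), 9.4 kcal/mol at M06-2X/6-311+G(d,p), 8.1 kcal/mol at M06-2X/6-31G(d) and 10.5 kcal/mol at ωB97M-V/def2-TZVP. Set against the geometry's own level, going from B3LYP-D3(BJ)/def2-SVP to B3LYP-D3(BJ)/6-31G(d)//B3LYP-D3(BJ)/def2-SVP, in electronic energy in the gas phase, lowers the barrier, counted from the separated molecules, by 1.4 kcal/mol. With the other functional, going from B3LYP-D3(BJ)/def2-SVP to M06-2X/6-31G(d)//B3LYP-D3(BJ)/def2-SVP, in electronic energy in the gas phase, raises the barrier, counted from the separated molecules, by 1.4 kcal/mol. Finally, going from B3LYP-D3(BJ)/def2-SVP to M06-2X/6-311+G(d,p)//B3LYP-D3(BJ)/def2-SVP, in electronic energy in the gas phase, raises the barrier, counted from the separated molecules, by 2.7 kcal/mol.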